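`COC(=O)C[C:6]#[N+:2][S-:9].C[CH:5]=[CH2:4]>>COC(=O)C[C:6]1=[N:2][S:9][C@H:5](C)[CH2:4]1`

`COC(=O)C[C:6]#[N+:2][S-:9].CNC(=O)[CH:5]=[CH2:4]>>CNC(=O)[C@H:5]1[S:9][N:2]=[C:6](CC(=O)OC)[CH2:4]1`

The pair shown is made of two reactions of a single class: from left to right as drawn, a 1,3-dipolar cycloaddition of a nitrile sulfide to an alkene each time.

One group separates the two drawings: the substituent on C5 is a methyl group in the methyl member and a methylcarbamoyl group in the methylcarbamoyl member. On the left-hand side of each reaction stand two molecules. One is the same in both, a nitrile sulfide whose chain runs C6, N2, S9, with a methyl ester on a methylene attached to C6. The other is an alkene with a methylene end, C4, and a substituted end, C5. On the right-hand side of each stands one molecule, with a five-membered ring of C6, N2, S9, C5 and C4. The right-hand side has two bonds that the left-hand side lacks: C6-C4 forms and S9-C5 forms. In both members C4-C5 drops to a single bond, and C6-N2, drawn triple on the left-hand side, is drawn double on the right-hand side. The formal charges on N2 and S9 are gone. The changed group stands directly on C5, an atom whose bonds change, on each side: on the left-hand side on an alkene carbon, on the right-hand side on a ring carbon bonded to S9 and C4. In the methylcarbamoyl member its carbonyl carbon is the atom attached to C5, and its nitrogen bears the methyl.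

Only the medium changes; the reaction energies stay electronic and at B3LYP-D3(BJ)/def2-SVP; two reaction energies within 1.0 kcal/mol of each other are too close to call; otherwise the more negative one is named as the lower; for both members the reaction energy is taken between the separate, relaxed molecules of the two sides, right-hand side less left-hand side; structures are not part of the comparison: reactants and products are the gas-phase ones in both media.

In the gas phase the methyl member shows a reaction energy of -49.0 kcal/mol, the methylcarbamoyl member one of -51.6 kcal/mol: the methylcarbamoyl member is lower in reaction energy by 2.6 kcal/mol.

For the reaction energy in a conductor-like polarizable continuum model of toluene the calculation returns -47.5 kcal/mol for the methyl member and -48.9 kcal/mol for the methylcarbamoyl member; the difference comes to 1.4 kcal/mol, and the lower value belongs to the methylcarbamoyl member.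

The difference, the methylcarbamoyl member's reaction energy less the methyl member's, is itself a reaction energy: that of a formal exchange, the methylcarbamoyl member's reaction run forwards and the methyl member's run backwards.

From the gas phase to the conductor-like model of toluene, +1.5 kcal/mol is the shift of the methyl member's reaction energy and +2.7 kcal/mol that of the methylcarbamoyl member's; that takes the difference from -2.6 kcal/mol to -1.4 kcal/mol: a change of 1.2 kcal/mol.

Within the class (1,131 counted pairs from 621 reactions), the median sizes are 1.4 kcal/mol for the shift of a reaction energy and 0.4 kcal/mol for the change of a difference; in eight pairs out of ten the change stays at 0.8 kcal/mol or less; 879 pairs can be ranked in the gas phase, and in the conductor-like model of toluene the ranking is unchanged in 854, reversed in 1 and lost, as too close, in 24; this pair was itself counted.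

Looking ahead to the next pair of this class, the difference in the conductor-like model of toluene can be put equal to the one in the gas phase, a rule that is off by 0.8 kcal/mol or less eight times out of ten; of the 879 ranked pairs the ranking survives in 854; for a single reaction energy the median shift is 1.4 kcal/mol, two times the difference's 0.4 kcal/mol or more; the accuracy of the continuum model is not what these counts test.

Carried over unchanged, this pair's difference would be off by 1.2 kcal/mol, outside the 0.8 kcal/mol allowed; the ranking is the same both times: the methylcarbamoyl member lies lower in the gas phase and in the conductor-like model of toluene.

How often such an estimate holds was counted on some computed cases of the class; for further cases it may hold less often.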